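`COc1ccc(/[C:4]([CH3:5])=[CH:6]/[C:2](C)=[O:7])cc1`

H5-O7 has to be made and H5-C5 has to be broken in `COc1ccc(/[C:4]([CH3:5])=[CH:6]/[C:2](C)=[O:7])cc1>>COc1ccc([C:4](=[CH2:5])/[CH:6]=[C:2](/C)[OH:7])cc1`. The step drawn here, read from left to right, is a [1,5] sigmatropic shift of hydrogen from a methyl group, cis to the carbonyl group, to the oxygen of an enone or enal, giving a dienol. Now the reactant, for my own later reading: `COc1ccc(/[C:4]([CH3:5])=[CH:6]/[C:2](C)=[O:7])cc1` is an enone. C2 carries a methyl group and the doubly bonded O7, and a single bond ties it to C6. C6 bears one hydrogen and is doubly bonded to C4. C4 carries C5, the methyl carbon that holds H5 and two further hydrogens, and a benzene ring with a methoxy group para to the point of attachment. H5 has to cross from C5 to O7, and the chain between those two atoms runs C5, C4, C6, C2, O7. Along that chain the drawn bonds swap: C5-C4 rises to a double bond, C4-C6 drops to a single bond, C6-C2 rises to a double bond, and C2-O7 drops to a single bond. New in the product `[CH2:5]=[C:4](/[CH:6]=[C:2](/C)[OH:7])c1ccc(OC)cc1`: C5 is a methylene end, and O7 is a hydroxyl oxygen on C2. The geometries come from B3LYP-D3(BJ)/def2-SVP; the barriers, electronic energies in the gas phase, count from the reactant at its lowest located minimum. 27.9 kcal/mol at M06-2X/def2-TZVP, 28.2 kcal/mol at ωB97M-V/def2-TZVP: this step's barrier moves by +0.3 kcal/mol between the two. For that change the class's median is +0.5 kcal/mol over 225 steps computed alike; eight of ten lie between +0.2 kcal/mol and +0.8 kcal/mol; this step lies inside that span. For a next step computed alike, put the ωB97M-V/def2-TZVP barrier at the M06-2X/def2-TZVP barrier plus the class's median, allowance 0.3 kcal/mol: for eight of ten or more of the counted steps the allowance was enough. With no median added, this step's two barriers, 27.9 kcal/mol and 28.2 kcal/mol, are 0.3 kcal/mol apart; the sum with the median is 28.4 kcal/mol, 0.2 kcal/mol the distance left: within the allowance. This step is one of the 225 steps counted.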